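A: Here is the step as drawn: `c1c(c(Cl)cc(Cl)c1S(=O)(N1CCOCC1)=O)C(N(C[CH:1]=[CH2:7])c1c(c(F)c(c(F)[c:9]1)F)Br)=O>>c1(c(F)c(F)[c:9]2c(N(C[C@H:1]2[CH2:7])C(=O)c2c(Cl)cc(c(S(N3CCOCC3)(=O)=O)c2)Cl)c1Br)F`. C1-C9 forms, and no bond breaks as drawn. C7-C1 turns into a single bond, and in the product C7 is a methylene end that carries the radical.

B: What sits on the reacting atoms?

A: C9 is the radical carbon of the fluorinated ring. One neighbour of C9 bears a fluorine, and the other bears the nitrogen. Three fluorines and one bromine stand on that ring, and the bromine sits on the other carbon next to the nitrogen-bearing one. C1 carries one hydrogen and is bonded to C7 and to the methylene group on nitrogen. That nitrogen also bears a carbonyl group, which links it to a dichlorinated ring with a morpholine sulfonyl group.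

B: So what do we call it?

A: The step is an attack of an aryl radical on an allyl group that makes a five-membered ring.

B: At the transition state, how far apart are C1 and C9, and has C7-C1 stretched at all?

A: The computed structure has a C1-C9 length of 2.35 Å in the transition structure, beside C7-C1 of length 1.34 Å at the saddle.

B: And the same double bond on either side of that structure?

A: The computation gives C7-C1 measuring 1.32 Å in the path's first minimum, and then a C7-C1 distance of 1.48 Å at the path's product end. The new bond in the product shows a C1-C9 separation of 1.52 Å at the path's end.

B: How large is the barrier?

A: Now the energies: gas-phase free energy (298 K and 1 atm, low modes treated after Grimme) is meant, measured from the minimum on the reactant side. The source of both energies and geometries is the neural network potential OrbMol v2. For this ring closure the calculation arrives at a barrier that comes to 3.1 kcal/mol. A single starting conformer underlies the barrier.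

B: And where does the product lie?

A: The step comes out with a reaction energy that comes to -33.1 kcal/mol between the path's two minima. The potential approximates ωB97M-V in def2-TZVPD.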